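Start with the groups around the sulfur. In `CC(C)(C#N)[S:5]C`, S5 carries a methyl group and a tertiary carbon, and that carbon bears two methyl groups and a cyano group. In the partner `C[C:6](=[O:1])[O:4][OH:9]`, O9 carries H9 and is bonded to O4, while O4 is bonded to the carbonyl carbon C6, which also holds O1 and a methyl group. Drawn in full, the change is `CC(C)(C#N)[S:5]C.C[C:6](=[O:1])[O:4][OH:9]>>CC(C)(C#N)[S@@:5](C)=[O:9].C[C:6]([OH:1])=[O:4]`.

The step drawn here, read from left to right, is an oxidation of a sulfide or thiophene at sulfur by a peracid. The barrier is computed for the neutral sulfide and the neutral peracid in the gas phase, so it gives no rate, and this step alone does not show how a sulfide compares with its sulfoxide.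

Follow the atoms on the drawing. Sulfur takes O9: S5-O9 forms and O9-O4 breaks. H9 moves across to the carbonyl oxygen: O9-H9 breaks and H9-O1 forms. On the acid side, C6-O1 drops to a single bond and O4-C6 rises to a double bond.

From the structures alone, one would expect a soft sulfur nucleophile to attack the weak oxygen-oxygen bond readily. The forecaster expected the cyano group to pull electron density away from sulfur through the carbon framework. The two methyl groups should hinder the approach of the peracid. Both effects should raise the barrier over that of a simple dialkyl sulfide. The forecaster reasoned that a weak oxygen-oxygen single bond would give way to a strong, polar sulfur-oxygen bond. It reasoned that the peracid would also become a stable carboxylic acid. Those changes should make the step strongly downhill. The cyano group should weaken the new sulfur-oxygen bond and trim that energy slightly.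

So how high is the climb? From here on, unless the sentence names something else, read every energy as electronic energy at ωB97M-V/def2-TZVP on geometries from B3LYP-D3(BJ)/def2-SVP in the gas phase and every barrier as measured from the separated molecules. For this pair the calculation arrives at a 16.5 kcal/mol barrier in electronic energy above the separated molecules at ωB97M-V/def2-TZVP//B3LYP-D3(BJ)/def2-SVP in the gas phase. The blind forecast of 14.0 kcal/mol for the barrier in electronic energy above the separated molecules at ωB97M-V/def2-TZVP//B3LYP-D3(BJ)/def2-SVP in the gas phase turned out 2.5 kcal/mol too low.

The same structures can be handed to other methods. Side by side, the barrier in electronic energy above the separated molecules in the gas phase, always with the saddle point and the minima on both sides as optimised at B3LYP-D3(BJ)/def2-SVP, comes to 4.2 kcal/mol at B3LYP-D3(BJ)/def2-SVP, 17.4 kcal/mol at M06-2X/6-311+G(d,p), 19.6 kcal/mol at M06-2X/def2-TZVP and 16.5 kcal/mol at ωB97M-V/def2-TZVP. Counted against the method that made the geometries, in electronic energy in the gas phase, the change from B3LYP-D3(BJ)/def2-SVP to M06-2X/6-311+G(d,p)//B3LYP-D3(BJ)/def2-SVP raises the barrier, counted from the separated molecules, by 13.2 kcal/mol. On the same footing, in electronic energy in the gas phase, the change from B3LYP-D3(BJ)/def2-SVP to M06-2X/def2-TZVP//B3LYP-D3(BJ)/def2-SVP raises the barrier, counted from the separated molecules, by 15.4 kcal/mol.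

Now for where the step leads. The path ends at a -39.8 kcal/mol reaction energy in electronic energy between the minima at the two ends of the path at B3LYP-D3(BJ)/def2-SVP in the gas phase. The step delivers a -49.7 kcal/mol reaction energy in electronic energy between the minima at the two ends of the path at ωB97M-V/def2-TZVP//B3LYP-D3(BJ)/def2-SVP in the gas phase. The two sides show a -43.8 kcal/mol reaction energy in electronic energy between the separate, relaxed molecules of the two sides at ωB97M-V/def2-TZVP//B3LYP-D3(BJ)/def2-SVP in the gas phase. The blind forecast of -52.0 kcal/mol for the reaction energy in electronic energy between the separate, relaxed molecules of the two sides at ωB97M-V/def2-TZVP//B3LYP-D3(BJ)/def2-SVP in the gas phase turned out 8.2 kcal/mol too low.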